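The ketene `O=[C:3]=[CH:5]Cl` carries a chlorine and a hydrogen on its end carbon C5. C5 is doubly bonded to C3, which holds the terminal oxygen by a second double bond. The aldehyde `[O:9]=[CH:4]c1ccc(C(F)(F)F)cc1` has its carbonyl carbon C4 attached to an aryl ring, and the trifluoromethyl group stands on that ring para to C4. O9 is the carbonyl oxygen, doubly bonded to C4 and bearing nothing else.

What has to happen to these atoms? Two bonds form, C5-C4 and C3-O9. C5-C3 drops to a single bond; C4-O9 drops to a single bond. The product `O=C1O[C@@H](c2ccc(C(F)(F)F)cc2)[C@H]1Cl` is a four-membered ring with a chlorine and the aryl group on neighbouring carbons and a carbonyl oxygen on a third ring atom.

Which of the two new bonds should lead, judging from the drawn atoms? The forecaster reasoned that C3 would be strongly electrophilic and that O9 would be the nucleophilic end of the carbonyl. It thought the oxygen lone pair would attack C3, so that C3-O9 would change before C5-C4. The forecaster argued that C4 would become electrophilic once its oxygen donated, and that C5 would then close onto it.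

How should the substituents bear on the height of the climb? The forecaster reasoned that the chlorine on C5 would make C3 even more electrophilic and lower the barrier for the oxygen attack. It thought the trifluoromethyl group would make O9 a weaker donor and C4 a better acceptor. The forecaster judged that these two effects would roughly offset.

What shape of path should all this give? The forecaster reasoned that a zwitterion-like arrangement would be no true intermediate for these simple partners. The forecaster expected a single transition state on a path of one stage. That transition state should show C3-O9 largely formed and C5-C4 only beginning. The forecaster judged that such a transition state would be central in overall progress.

Now the path itself, from the reactant end. The level is B3LYP-D3(BJ)/def2-SVP in the gas phase and the energies are given in electronic energy, unless something else is named; a barrier is counted from the complex of the two partners. Charges are IAO charges and bond orders are Wiberg bond orders in the IAO basis.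

Where on that path does the transition state lie? The transition state lies at 23% of the stretch of the path in which the bonds change. The things to look at in the molecule there are the two contacts between the partners, C5-C4 and C3-O9. 23% into the stretch of the path in which the bonds change, the electronic energy at B3LYP-D3(BJ)/def2-SVP in the gas phase stands at 19.4 kcal/mol above the complex of the two partners; C5-C4 is 2.48 Å long (bond order 0.21), C3-O9 is 1.71 Å long (0.49). The blind forecast that the transition state would be central does not hold: judged by how far the bond changes have come, the transition state is early.

How high is the climb to this point? It comes out as a 19.4 kcal/mol barrier in electronic energy above the complex of the two partners at B3LYP-D3(BJ)/def2-SVP in the gas phase. Beside it stands a 23.6 kcal/mol barrier in electronic energy above the complex of the two partners at ωB97M-V/def2-TZVP//B3LYP-D3(BJ)/def2-SVP in the gas phase. On the height of the barrier, the blind forecast of 22.0 kcal/mol for the barrier in electronic energy above the complex of the two partners at B3LYP-D3(BJ)/def2-SVP in the gas phase was 2.6 kcal/mol too high.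

Do the two new bonds keep pace? At the transition state, C5-C4 is less advanced than C3-O9. Each bond can also be followed along the stretch. C3-O9 reaches half of its change at 25% of the stretch of the path in which the bonds change, and C5-C4 reaches half of its change at 43% of that stretch. Turning to the sequence, the blind forecast that C3-O9 would change before C5-C4 along the path has the numbers leaning in its favour: they put C3-O9 ahead, though not by enough on every measure for a firm call.

The last place to look is the product end of the stretch, at the same two contacts. 100% into the stretch of the path in which the bonds change, the electronic energy at B3LYP-D3(BJ)/def2-SVP in the gas phase stands at 10.6 kcal/mol below the complex of the two partners; C5-C4 is 1.62 Å long (bond order 0.91), C3-O9 is 1.39 Å long (0.98).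

One question is left, the number of stages. The blind forecast that the path would run in one stage holds: along the path the bonds change in one stage.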